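Groups at the reacting atoms, straight off the drawing: `C[C:2](=[O:1])[C:5](C1CCCC1)=[C:9]=[O:3].C[C:10]#[CH:6]>>C[c:2]1[o:1][cH:6][c:10](C)[c:9](=[O:3])[c:5]1C1CCCC1`. As drawn, from left to right, this step is a [4+2] cycloaddition of an alpha-oxoketene with an alkyne to a 4H-pyran-4-one.

In `C[C:2](=[O:1])[C:5](=[C:9]=[O:3])C1CCCC1`, C2 bears a methyl group and is double-bonded to the ketone oxygen O1. C2 is also joined by a single bond to C5. C5 carries the cyclopentyl group and is double-bonded to the ketene carbon C9, which ends in O3. In `[CH:6]#[C:10]C`, C6 and C10 share the triple bond; C6 bears a hydrogen and C10 a methyl group. Two bonds form. O1-C6 joins the ketone oxygen to the hydrogen-bearing end of the alkyne, and C9-C10 joins the ketene carbon to the methyl-bearing end. A six-membered ring closes through C2, O1, C6, C10, C9 and C5. O1-C2 drops to a single bond, C5-C9 drops to a single bond, C2-C5 rises to a double bond, and C6-C10 goes from triple to double.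

The geometries are those optimised in the gas phase, and a solvent model enters by single-point energies on them; as its zero a barrier has the separated molecules; all barriers rest on electronic energies from B3LYP-D3(BJ)/def2-SVP. For this step a barrier of 20.1 kcal/mol in the gas phase stands beside one of 22.4 kcal/mol in a conductor-like polarizable continuum model of acetonitrile, a shift of +2.3 kcal/mol with the change of medium. Taking the 277 counted steps of the class together, the median shift of the barrier is +2.6 kcal/mol; eight of ten lie between +1.4 kcal/mol and +3.3 kcal/mol; this step is one of the counted; it lies within that span. With a further step of the class in view, to get the barrier in the conductor-like model of acetonitrile, add 2.6 kcal/mol to the one in the gas phase; the margin that goes with the estimate is 1.2 kcal/mol, the span's greatest distance from the median; the margin speaks of the shift alone and leaves open whether the continuum model is right. On the present step 20.1 kcal/mol plus 2.6 kcal/mol comes out at 22.7 kcal/mol, and the calculation in the conductor-like model of acetonitrile has 22.4 kcal/mol; the two lie 0.3 kcal/mol apart, inside the margin; without the 2.6 kcal/mol of the rule the gap is 2.3 kcal/mol.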